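`C=CC[N+:1](=[CH2:3])[O-:5].FC(F)(F)C(F)(F)[CH:6]=[CH2:2]>>C=CC[N:1]1[CH2:3][CH2:2][C@@H:6](C(F)(F)C(F)(F)F)[O:5]1`

`C=CC[N+:1](=[CH2:3])[O-:5].C1CC1[CH:6]=[CH2:2]>>C=CC[N:1]1[CH2:3][CH2:2][C@@H:6](C2CC2)[O:5]1`

One class holds both reactions shown: taken from left to right as drawn, either one is a 1,3-dipolar cycloaddition of a nitrone to an alkene.

One group is swapped between the two structures: the pentafluoroethyl member carries a pentafluoroethyl group on C6 of the alkene, and the cyclopropyl member carries a cyclopropyl group at that position. On the left-hand side of each reaction stand two separate molecules. One is the nitrone, in which N1 carries an allyl group, a double bond to the methylene carbon C3 and a single bond to O5, with a positive formal charge on N1 and a negative formal charge on O5. The other is the alkene, with C2 as its methylene end, double-bonded to C6; C6 bears one hydrogen and the swapped group. On the right-hand side of each reaction stands one molecule, built around a five-membered ring that runs from N1 through C3, C2, C6 and O5 and back to N1. That ring holds two new bonds, C3-C2 and O5-C6. C3-N1 drops to a single bond, C2-C6 drops to a single bond, and the formal charges on N1 and O5 are gone. The swapped group sits directly on C6 on both sides: on the left-hand side on an alkene carbon, on the right-hand side on the ring carbon bonded to O5.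

What is compared throughout is the electronic reaction energy at B3LYP-D3(BJ)/def2-SVP; both reaction energies are defined alike: the difference between the separate, relaxed molecules of the two sides, with the left-hand side subtracted; the same structures, those optimised in the gas phase, are used in both media; lower means more negative or less positive, and a lower member is named only where the two differ by more than 1.0 kcal/mol.

The reaction energies in the gas phase are -35.0 kcal/mol (the pentafluoroethyl member) and -31.9 kcal/mol (the cyclopropyl member): a difference of 3.1 kcal/mol, and the pentafluoroethyl member lies lower.

In a conductor-like polarizable continuum model of toluene, -33.0 kcal/mol is computed as the reaction energy of the pentafluoroethyl member, -30.3 kcal/mol as that of the cyclopropyl member, so that the pentafluoroethyl member lies 2.7 kcal/mol lower.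

The difference, the cyclopropyl member's reaction energy less the pentafluoroethyl member's, is itself a reaction energy: that of a formal exchange, the cyclopropyl member's reaction run forwards and the pentafluoroethyl member's run backwards.

As the medium changes, the pentafluoroethyl member's reaction energy shifts by +2.0 kcal/mol, the cyclopropyl member's by +1.6 kcal/mol; the difference between the two changes by 0.4 kcal/mol, from +3.1 kcal/mol to +2.7 kcal/mol.

Within the class (542 counted pairs from 654 reactions), one reaction energy shifts by 2.2 kcal/mol and a pair's difference by 0.4 kcal/mol (median sizes); in eight pairs out of ten the difference changes by 0.8 kcal/mol at most; ranking is possible in the gas phase for 389 pairs: in the conductor-like model of toluene the ranking comes out the same in 359, opposite in none, too close to call in 30; this pair is one of the pairs counted for the class.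

Given a further pair from this class, estimate the difference in the conductor-like model of toluene by the one in the gas phase; eight times out of ten the two lie within 0.8 kcal/mol; the lower member stays the lower in 359 of 389 pairs that can be ranked; a difference changes by 0.4 kcal/mol in the median, a reaction energy on its own shifts by 2.2 kcal/mol: at least twice as much; the counts compare one setting with the other and give no verdict on the continuum model.

Carried over unchanged, this pair's difference would be off by 0.4 kcal/mol, within the 0.8 kcal/mol allowed; the pentafluoroethyl member stays the lower member, in the gas phase and in the conductor-like model of toluene.

How often such an estimate holds was counted on some computed cases of the class; for further cases it may hold less often.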